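Which bonds change between the two sides of `CC(C)C[C:2]1=[CH:6][O:5][C:8]1(C)C>>CC(C)C[C:2]([CH:6]=[O:5])=[C:8](C)C`, and what stands at the reacting atoms? Two methyl groups sit on C8, an isobutyl group sits on C2 through its methylene carbon, and C6 carries one hydrogen atom. As drawn, from left to right, this step is a four-electron ring opening of a 2H-oxete. The reactant `CC(C)C[C:2]1=[CH:6][O:5][C:8]1(C)C` is a four-membered ring of C2, C6, O5 and C8, with a double bond between C2 and C6; C8 is the saturated ring carbon, bonded to O5, to C2 and to both methyl groups. The product `C[C:8](C)=[C:2]([CH:6]=[O:5])CC(C)C` is an open-chain aldehyde and an isomer of the reactant: C6 is the aldehyde carbon, and C2 bears the aldehyde group, the isobutyl group and a double bond to C8. O5-C8 breaks, and it is the one bond of the ring that is lost. No bond forms between atoms that are unbonded in the reactant. O5-C6 rises to a double bond, C2-C8 rises to a double bond, and C6-C2 drops to a single bond. O5 is the carbonyl oxygen of the product, and C8 is an alkene carbon.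

A reaction energy is the difference between the reactant and the product, each at its lowest located minimum; the comparison is of electronic energies in the gas phase; the geometries come from B3LYP-D3(BJ)/def2-SVP and stay the same at both levels. For this step the calculation gives a reaction energy of -22.7 kcal/mol at B3LYP-D3(BJ)/def2-SVP and of -18.5 kcal/mol at ωB97M-V/def2-TZVP, a shift of +4.2 kcal/mol. For this class (319 counted steps), the median shift is +4.3 kcal/mol, with eight of ten between +2.6 kcal/mol and +5.8 kcal/mol; this step is among those counted and lies inside that span. For a further step in this class, the estimate of the reaction energy at ωB97M-V/def2-TZVP is the value at B3LYP-D3(BJ)/def2-SVP plus 4.3 kcal/mol, allowing 1.7 kcal/mol, as far as that span reaches from the median; it is the shift's spread that the margin measures: how near either level comes to the true value is another matter. Applied to this step, the rule turns -22.7 kcal/mol into -18.4 kcal/mol (plus 4.3 kcal/mol), against -18.5 kcal/mol at ωB97M-V/def2-TZVP; the difference, 0.1 kcal/mol, is inside the margin.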